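Let us put on the board what the forecaster could see, and what not. It had the two drawn structures, the list of bonds that change, the method and the question; it had no energy, no distance and no bond order from any optimisation. The reactant is `Fc1cccc([C:1]([CH2:7][O:4][CH:5]=[CH2:9])=[CH2:6])c1` and the product is `Fc1cccc([C:1](=[CH2:7])[CH2:6][CH2:9][CH:5]=[O:4])c1`.

We read the drawing ourselves before we go on. C7 is a methylene group that links O4 to C1, and C1 carries the fluorophenyl ring and the methylene end C6. On the other side of O4 stands the vinyl group, C5 and then C9. In the product C9 is joined to C6, and O4 is no longer joined to C7. So C9-C6 forms and O4-C7 breaks. C5-O4 rises to a double bond and C7-C1 rises to a double bond. C9-C5 drops to a single bond and C1-C6 drops to a single bond. The reacting atoms C6, C1, C7, O4, C5 and C9 form a ring of six atoms at the transition state, and the shape asked about is the boat.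

Now the forecaster's reasoning. The forecaster reasoned that the aryl group on C1 stays joined to an alkene carbon on both sides of the shift, so that it should trim the barrier only slightly. The remote fluorine was expected to change next to nothing. The forecaster argued that the boat would cost extra energy against a chair, and it reasoned that no tether is there to pay this back. From these points the forecaster inferred its value for the barrier. For the geometry the forecaster pictured an open transition state, in which the carbon-oxygen bond would already be clearly stretched while the two carbon ends would still stand apart at a greater distance. The forecaster assumed that reactant and product would lie near each other in energy, so that the saddle point should sit in the middle of the path.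

We turn to the optimised saddle point, which has a single imaginary frequency of 445i cm-1. We begin with the new carbon-carbon contact, where the geometry has C9-C6 at 2.37 Å at the transition state. The forecast of 2.30 Å for C9-C6 is 0.07 Å shorter than the calculated value and counts as a hit. Next to it, the ether linkage stands with O4-C7 at 1.94 Å. On this second distance, the forecast of 1.95 Å for O4-C7 is 0.01 Å longer than the calculated value and counts as a hit.

How far have the two bonds come? A word on the terms: by bond order is meant the Wiberg bond order in the IAO basis, by charge the IAO charge, at B3LYP-D3(BJ)/def2-SVP. In these terms C9-C6 has covered 32% of the way to its product bond order at the transition state, and O4-C7 has covered 56% of the way to its product bond order. Over the pair, the two forming and breaking bonds have made 44% of their change in bond order on average. As for where the saddle point lies on the path, the blind forecast that the transition state would be central holds: the saddle point is central.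

What remains on the board is the height of the climb. For the energies, the level is ωB97M-V/def2-TZVP//B3LYP-D3(BJ)/def2-SVP in the gas phase and the energies are given in electronic energy with zero-point energy, unless something else is named; a barrier is counted from the minimum at the reactant end of the path. The boat path comes with a barrier in electronic energy with zero-point energy above the minimum at the reactant end of the path at ωB97M-V/def2-TZVP//B3LYP-D3(BJ)/def2-SVP in the gas phase that comes to 33.1 kcal/mol. Against that number, the blind forecast of 34.0 kcal/mol for the barrier in electronic energy with zero-point energy above the minimum at the reactant end of the path at ωB97M-V/def2-TZVP//B3LYP-D3(BJ)/def2-SVP in the gas phase lies 0.9 kcal/mol over the calculated value and counts as a hit.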